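The 2-thienyl member: `O=[C:3]1[O:10][C@H:7]2[CH:6]=[CH:1][C@:4]1(F)[CH:8]=[C:11]2c1cccs1>>O=[C:3]=[O:10].F[c:4]1[cH:1][cH:6][cH:7][c:11](-c2cccs2)[cH:8]1`. The tert-butyl member: `CC(C)(C)[C:11]1=[CH:8][C@:4]2(F)[C:3](=O)[O:10][C@H:7]1[CH:6]=[CH:1]2>>O=[C:3]=[O:10].CC(C)(C)[c:11]1[cH:7][cH:6][cH:1][c:4](F)[cH:8]1`.

The two reactions shown share their class: either one, taken from left to right as drawn, is a retro-Diels-Alder loss of carbon dioxide from the bicyclic adduct of a 2-pyrone and an alkyne.

In the 2-thienyl member and the tert-butyl member alike, one bicyclic molecule stands on the left and two molecules stand on the right: carbon dioxide and a substituted benzene. The left-hand skeleton is common to the two members: the carbon ring C4, C1, C6, C7, C11, C8 has double bonds at C1-C6 and C8-C11, and an ester bridge spans C4 and C7, with C3 as its carbonyl carbon and O10 as its ring oxygen. C4 carries the fluorine in each member.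

Two bonds break: C4-C3 and C7-O10. C3 and O10 end up in carbon dioxide, where O10-C3 rises to a double bond. In the carbon ring, C4-C1, C4-C8, C6-C7 and C7-C11 gain double-bond character, C1-C6 and C8-C11 give up double-bond character, and the ring is a benzene ring on the right-hand side.

The one group that changes stands on C11: the 2-thienyl group in the 2-thienyl member, the tert-butyl group in the tert-butyl member. C11 is bonded to C7, one end of C7-O10, and is separated from C4, one end of C4-C3, by C8. C11 is itself one end of C7-C11 and of C8-C11. On the right-hand side the group remains on C11, with C8 between it and the fluorine-bearing C4, placing the two substituents meta to each other.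

Lower means further towards the negative; at 1.0 kcal/mol or less apart, two reaction energies are too close to call; the four numbers rest on the structures optimised at B3LYP-D3(BJ)/def2-SVP; one definition serves both members: right-hand side less left-hand side, taken between the separate, relaxed molecules of the two sides; the four reaction energies are electronic energies, computed for the gas phase. For the reaction energy at B3LYP-D3(BJ)/def2-SVP the calculation returns -50.5 kcal/mol for the 2-thienyl member and -48.9 kcal/mol for the tert-butyl member; the difference comes to 1.6 kcal/mol, and the lower value belongs to the 2-thienyl member. The reaction energies at B3LYP-D3(BJ)/def2-TZVP are -55.4 kcal/mol (the 2-thienyl member) and -53.9 kcal/mol (the tert-butyl member): a difference of 1.5 kcal/mol, and the 2-thienyl member lies lower. The difference, the tert-butyl member's reaction energy less the 2-thienyl member's, is what a formal exchange would cost or give: the tert-butyl member's reaction forwards together with the 2-thienyl member's backwards. Putting B3LYP-D3(BJ)/def2-TZVP in place of B3LYP-D3(BJ)/def2-SVP shifts the 2-thienyl member's reaction energy by -4.9 kcal/mol and the tert-butyl member's by -5.0 kcal/mol; that takes the difference from +1.6 kcal/mol to +1.5 kcal/mol: a change of 0.1 kcal/mol. For 326 pairs from 245 reactions of the class, a reaction energy shifts by 5.4 kcal/mol in the median, a difference by 0.3 kcal/mol (sizes only); eight in ten differences change by 0.5 kcal/mol at most; ranking is possible at B3LYP-D3(BJ)/def2-SVP for 247 pairs: at B3LYP-D3(BJ)/def2-TZVP the ranking comes out the same in 228, opposite in none, too close to call in 19; this pair is part of that count. Given a further pair from this class, the difference at B3LYP-D3(BJ)/def2-TZVP can be put equal to the one at B3LYP-D3(BJ)/def2-SVP, a rule that is off by 0.5 kcal/mol or less eight times out of ten; in 228 of the 247 ranked pairs the lower member stays the same; the 0.3 kcal/mol of a difference compares with 5.4 kcal/mol for a reaction energy on its own: at least double; what is measured is the change of level, not the error of either level. This pair's own difference changes by 0.1 kcal/mol between the two settings, within the rule's 0.5 kcal/mol; the ranking is the same both times: the 2-thienyl member lies lower at B3LYP-D3(BJ)/def2-SVP and at B3LYP-D3(BJ)/def2-TZVP.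

How often such an estimate holds was counted on some computed cases of the class; for further cases it may hold less often.

The reaction energies are better taken from ωB97M-V/def2-TZVP, which on the same geometries gives -46.8 kcal/mol for the 2-thienyl member and -44.6 kcal/mol for the tert-butyl member.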